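I begin with the drawing. The fluoro member is `F[C:1]([CH:6]=[CH2:2])=[CH2:4].Fc1ccc(C[CH:5]=[O:8])cc1>>Fc1ccc(C[C@@H:5]2[CH2:4][C:1](F)=[CH:6][CH2:2][O:8]2)cc1`. The bromo member puts bromine in place of fluorine, with the diene `[CH2:2]=[CH:6][C:1](=[CH2:4])Br` and the same aldehyde, `[O:8]=[CH:5]Cc1ccc(F)cc1`. The halogen sits on C1. C1 takes no new partner of its own. It stands next to C4, and C4 takes the new bond to C5. At the other end of the diene, C2 takes O8. Two bonds form, C4-C5 and C2-O8, and a six-membered ring closes. C4-C1 drops to a single bond, C6-C2 drops to a single bond, C5-O8 drops to a single bond, and C1-C6 rises to a double bond. So the change stands beside a reacting atom, on the carbon next to a forming bond.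

What should the halogen do there? The forecaster reasoned that positive charge would spread over C1, C6 and C2 at the saddle point. It argued that the halogen on C1 would report how well it could ease that charge. Fluorine should give a compact lone pair to the carbon, while bromine should give its diffuse lone pair poorly. The forecaster concluded that the fluoro member should have the lower barrier, and it expected a clear gap between the members.

Unless something else is named, barriers are counted from the separated molecules and given in electronic energy, in the gas phase, at ωB97M-V/def2-TZVP//B3LYP-D3(BJ)/def2-SVP. The blind forecast that the fluoro member would have the lower barrier holds: the barrier in electronic energy above the separated molecules at ωB97M-V/def2-TZVP//B3LYP-D3(BJ)/def2-SVP in the gas phase for the fluoro member, 22.5 kcal/mol, is lower than that for the bromo member, 23.6 kcal/mol. Between the two members, the barrier in electronic energy above the separated molecules at ωB97M-V/def2-TZVP//B3LYP-D3(BJ)/def2-SVP in the gas phase of the fluoro member lies 1.1 kcal/mol below that of the bromo member. For the size of that gap, the blind forecast of 1.5 kcal/mol for the gap by which the fluoro member would lie below the other, both barriers taken in electronic energy above the separated molecules at ωB97M-V/def2-TZVP//B3LYP-D3(BJ)/def2-SVP in the gas phase, came out 0.4 kcal/mol too large, which counts as a hit.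

I go to the saddle points now. The bond orders are of Wiberg's kind, in the IAO basis, at B3LYP-D3(BJ)/def2-SVP. I ask about C4-C5, the bond beside the halogen, and then about C2-O8. The two members are about the same in the mean share of their change in bond order that the two forming bonds have made, the share of its change in bond order that C4-C5 has made, the share of its change in bond order that C2-O8 has made and the synchronicity, all at the transition state. Where does each saddle point stand on its path? The transition state is central in both members.

I go on to the end of the step. The reaction energy in electronic energy between the separate, relaxed molecules of the two sides at ωB97M-V/def2-TZVP//B3LYP-D3(BJ)/def2-SVP in the gas phase for the bromo member, -30.0 kcal/mol, is lower than that for the fluoro member, -28.5 kcal/mol.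

One check remains. The barrier in electronic energy above the separated molecules at B3LYP-D3(BJ)/def2-SVP in the gas phase for the bromo member, 17.4 kcal/mol, and that for the fluoro member, 16.5 kcal/mol, are about the same.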